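The same two molecules stand at the start of both paths: the ketene `O=[C:3]=[C:2](Cl)Cl` and the alkyne `CC[C:5]#[C:1]Cl`. In the ketene, C3 is the carbonyl carbon and C2 carries the two chlorine atoms. In the alkyne, C5 carries the ethyl group, C1 carries a chlorine atom, and a triple bond joins the two. Two new carbon-carbon bonds form on either path, and each product is a four-membered ring with a ketone in it. What differs is the pairing: each alkyne carbon has to bond to one ketene carbon, and there are two ways to assign them.

One way is drawn as `O=[C:3]=[C:2](Cl)Cl.CC[C:5]#[C:1]Cl>>CC[C:5]1=[C:1](Cl)[C:3](=O)[C:2]1(Cl)Cl`. Here C2-C5 forms and C3-C1 forms. The chlorine-bearing C1 ends up on the carbonyl carbon, and this is the heavier-group carbon to carbonyl carbon path, with the product `CCC1=C(Cl)C(=O)C1(Cl)Cl`. The other way is drawn as `O=[C:3]=[C:2](Cl)Cl.CC[C:5]#[C:1]Cl>>CC[C:5]1=[C:1](Cl)[C:2](Cl)(Cl)[C:3]1=O`. Here C2-C1 forms and C3-C5 forms. The ethyl-bearing C5 ends up on the carbonyl carbon, and this is the lighter-group carbon to carbonyl carbon path, with the product `CC[C:5]1=[C:1](Cl)[C:2](Cl)(Cl)[C:3]1=O`. On either path C2-C3 drops to a single bond, and C1-C5 is drawn double in the product. The two rings hold the same atoms and differ in whether the chlorine-bearing ring carbon stands next to the carbonyl carbon or next to the carbon with two chlorine atoms.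

How high does each path reach on the way to its ring? Energies are given in electronic energy at ωB97M-V/def2-TZVP//B3LYP-D3(BJ)/def2-SVP in the gas phase and a barrier is counted from the separated molecules, unless something else is named. In the calculation, the barrier in electronic energy above the separated molecules at ωB97M-V/def2-TZVP//B3LYP-D3(BJ)/def2-SVP in the gas phase on the lighter-group carbon to carbonyl carbon path, 15.6 kcal/mol, and that on the heavier-group carbon to carbonyl carbon path, 14.9 kcal/mol, are about the same.

Does either path stand clear of the other? Computed as a gap, the barrier in electronic energy above the separated molecules at ωB97M-V/def2-TZVP//B3LYP-D3(BJ)/def2-SVP in the gas phase of the heavier-group carbon to carbonyl carbon path and that of the lighter-group carbon to carbonyl carbon path lie 0.7 kcal/mol apart, which counts as about the same. The heavier-group carbon to carbonyl carbon path and the lighter-group carbon to carbonyl carbon path lie too close to name a winner.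

The next questions concern the saddle points themselves, and for them by bond order is meant the Wiberg bond order in the IAO basis, by charge the IAO charge, at B3LYP-D3(BJ)/def2-SVP. Where on the way to the ring do the two saddle points lie? As the optimised structures have it, the transition state is early in both paths. Set side by side, the two paths are about the same in the mean share of their change in bond order that the two forming bonds have made, the charge on C2, the charge on C3 and the synchronicity, all at the transition state.

Which of the two new bonds has come further on each path? For the pair C2-C1 and C3-C5, C3-C5 is further along than C2-C1 at the transition state of the lighter-group carbon to carbonyl carbon path. For the pair C2-C5 and C3-C1, at the transition state of the heavier-group carbon to carbonyl carbon path, C2-C5 is less advanced than C3-C1.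

What do the two alkyne carbons carry at these points, given that they have swapped their new neighbours? One saddle point has a charge of -0.04 e on C1 at the transition state of the lighter-group carbon to carbonyl carbon path beside a charge of -0.01 e on C5. The other has a charge of -0.09 e on C1 at the transition state of the heavier-group carbon to carbonyl carbon path beside a charge of 0.08 e on C5.

Where do the two four-membered rings lie against the starting molecules? As computed for the finished rings, the reaction energy in electronic energy between the separate, relaxed molecules of the two sides at ωB97M-V/def2-TZVP//B3LYP-D3(BJ)/def2-SVP in the gas phase on the lighter-group carbon to carbonyl carbon path, -63.1 kcal/mol, and that on the heavier-group carbon to carbonyl carbon path, -63.3 kcal/mol, are about the same.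

One question remains: what do the barriers look like at the level of the geometries? There the calculation has it that the barrier in electronic energy above the separated molecules at B3LYP-D3(BJ)/def2-SVP in the gas phase on the lighter-group carbon to carbonyl carbon path, 8.7 kcal/mol, and that on the heavier-group carbon to carbonyl carbon path, 9.4 kcal/mol, are about the same.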